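In `C[C:10]1=[CH:6][CH2:9][C:1](c2ccc(Br)cc2)=[CH:4][CH2:3]1>>C[c:10]1[cH:6][cH:9][c:1](-c2ccc(Br)cc2)[cH:4][cH:3]1.[H][H]`, a methyl group sits on C10 and a bromophenyl group on C1. Both carbons belong to a six-membered ring, and each is the substituted end of a ring double bond: C10 is doubly bonded to C6, and C1 to C4. C10 and C1 stand opposite each other across the ring. Beside C10 lies the methylene carbon C3, and beside C1 lies the methylene carbon C9. These two methylene carbons also stand opposite each other, and each carries one named hydrogen: H3 on C3 and H9 on C9.

What leaves the ring? The right-hand side of the reaction holds dihydrogen, and its two atoms are H9 and H3. One comes from each methylene carbon. So two bonds break, H9-C9 and C3-H3, and one bond forms, H9-H3.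

What becomes of the ring? C9 and C3 each keep one hydrogen, and the six ring carbons end up in a benzene ring. C9-C6, C9-C1, C10-C3 and C3-C4 gain double-bond character. C6-C10 and C4-C1, double as drawn, become bonds of that benzene ring.

What becomes of the groups? The methyl group stays on C10 and the bromophenyl group stays on C1, so the product is a biaryl with its methyl group and its bromine at the two outer ends. The bromine and its ring stand apart from the bonds that change.

How high is the saddle point on the way from `CC1=CCC(c2ccc(Br)cc2)=CC1` to these two products?

No structure was relaxed in a solvent: each number there rests on single points at the gas-phase geometries and is set against the gas phase; energies are electronic, at B3LYP-D3(BJ)/def2-SVP, the barrier counted from the minimum at the reactant end of the path; 0.5 kcal/mol or less counts as about the same. The calculation finds a barrier of 46.4 kcal/mol in the gas phase for this step.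

In acetonitrile the conductor-like model lowers the barrier by 0.3 kcal/mol and SMD leaves it unchanged to the tenth of a kcal/mol: both count as about the same as in the gas phase. In toluene the conductor-like model lowers the barrier by 0.1 kcal/mol and SMD raises it by 0.2 kcal/mol: both count as about the same as in the gas phase. Between the two solvents in the conductor-like model the barrier differs by 0.2 kcal/mol, which counts as about the same.

Charges are IAO charges. The named atoms are the six ring carbons C1, C3, C4, C6, C9 and C10 and the two hydrogens H3 and H9, and at them H9-C9 and C3-H3 break, H9-H3 forms, C9-C6, C9-C1, C10-C3 and C3-C4 gain double-bond character, and C6-C10 and C4-C1 become bonds of the benzene ring. At the transition state the named atoms bear 0.35 e less charge, signs aside, than at the reactant end of the path. Take 100 steps computed alike whose named atoms bear over 0.10 e less charge, signs aside, at the transition state: acetonitrile in the conductor-like model lowers the barrier in 31 of them, leaves it about the same in 35 and raises it in 34; this step is among the 35 with about the same barrier; in SMD acetonitrile leaves this step's barrier about the same.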